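I start with the drawing: `CS(=O)(=O)[N:7]=[N+:9]=[N-:1].CO/[CH:6]=[CH:8]/C>>CO[C@H:6]1[N:1]=[N:9][N:7](S(C)(=O)=O)[C@@H:8]1C`. The sulfonyl group sits on N7. N7 is bonded to N9, and N9 to N1, the end atom of the nitrogen chain. As drawn, N9 carries the formal positive charge and N1 the formal negative charge. In the other molecule, a methoxy group sits on C6 and a methyl group on C8. C6 and C8 share a double bond.

Now I match the ends. In the product, N7 is bonded to C8 and N1 to C6. Two bonds form: N7-C8 and N1-C6. C8-C6 drops to a single bond, and so does N7-N9. The sulfonyl group stays on N7, the methoxy group on C6, the methyl group on C8.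

The step drawn here, read from left to right, is a 1,3-dipolar cycloaddition of an azide to an alkene.

The saddle point, with the reacting atoms in a ring of five atoms, and the minima on both sides were optimised at B3LYP-D3(BJ)/def2-SVP. Every other level here is a single point on those geometries. How high is the barrier? How far does its number differ from level to level?

Unless something else is named, barriers are counted from the separated molecules and given in electronic energy, in the gas phase, at B3LYP-D3(BJ)/def2-SVP.

I take the shifts now, beginning with the same functional and another basis set. In electronic energy in the gas phase, the change from B3LYP-D3(BJ)/def2-SVP to B3LYP-D3(BJ)/def2-TZVP//B3LYP-D3(BJ)/def2-SVP raises the barrier, counted from the separated molecules, by 5.1 kcal/mol. Next I turn to a level that differs in both functional and basis set. In electronic energy in the gas phase, the change from B3LYP-D3(BJ)/def2-SVP to M06-2X/6-311+G(d,p)//B3LYP-D3(BJ)/def2-SVP raises the barrier, counted from the separated molecules, by 5.9 kcal/mol. One level remains. In electronic energy in the gas phase, the change from B3LYP-D3(BJ)/def2-SVP to ωB97X-D/def2-TZVP//B3LYP-D3(BJ)/def2-SVP raises the barrier, counted from the separated molecules, by 10.7 kcal/mol.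

Now the barriers themselves, in the same order. Level after level on the same structures (the saddle point and the minima on both sides, from B3LYP-D3(BJ)/def2-SVP), the barrier in electronic energy above the separated molecules in the gas phase reads 13.0 kcal/mol at B3LYP-D3(BJ)/def2-SVP, 18.1 kcal/mol at B3LYP-D3(BJ)/def2-TZVP, 18.9 kcal/mol at M06-2X/6-311+G(d,p) and 23.7 kcal/mol at ωB97X-D/def2-TZVP.

That leaves the two sides of the reaction. What energy separates them? The calculation gives a -27.5 kcal/mol reaction energy between the separate, relaxed molecules of the two sides, in electronic energy at B3LYP-D3(BJ)/def2-SVP in the gas phase. Next comes a -20.0 kcal/mol reaction energy between the separate, relaxed molecules of the two sides, in electronic energy at B3LYP-D3(BJ)/def2-TZVP//B3LYP-D3(BJ)/def2-SVP in the gas phase. The third entry is a -32.0 kcal/mol reaction energy between the separate, relaxed molecules of the two sides, in electronic energy at M06-2X/6-311+G(d,p)//B3LYP-D3(BJ)/def2-SVP in the gas phase. I finish with a -26.1 kcal/mol reaction energy between the separate, relaxed molecules of the two sides, in electronic energy at ωB97X-D/def2-TZVP//B3LYP-D3(BJ)/def2-SVP in the gas phase.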